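Student: What should I look at when I follow this reaction along its path?

Tutor: Start with the ring of five atoms in which the bonds change, and read it off the reaction as drawn: `C[N+:4](=[CH2:7])[CH2-:5].Fc1ccccc1C[C:3]#[CH:8]>>C[N:4]1[CH2:7][CH:8]=[C:3](Cc2ccccc2F)[CH2:5]1`. As drawn, from left to right, this step is a 1,3-dipolar cycloaddition of an azomethine ylide to an alkyne. The ylide `[CH2:7]=[N+:4]([CH2-:5])C` brings three of the five atoms: N4 in the middle, with C7 and C5 on either side of it. The alkyne `[CH:8]#[C:3]Cc1ccccc1F` brings the other two, C3 and C8. N4 carries a methyl group and the formal positive charge, and C5 carries the formal negative charge. C3 carries the fluorinated benzyl group, and C8 carries a hydrogen.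

Now go round the ring. C7 meets C8, and C7-C8 forms as a new bond. C5 meets C3, and C5-C3 forms as a new bond. So two new bonds close the ring. C7-N4 is drawn double on the left and drops to a single bond on the right. C8-C3 is drawn triple on the left and double on the right. N4-C5 is drawn single on both sides, and the formal charges are gone on the right.

Two things stay open: the height of the climb and the place of the transition state on the path. Two conventions come in here. The setting, unless another is named: electronic energy, B3LYP-D3(BJ)/def2-SVP, the gas phase, with a barrier measured from the complex of the two partners. By bond order is meant the Wiberg bond order in the IAO basis, by charge the IAO charge. The path runs in one stage.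

How high is the barrier from the complex of the two partners? The calculation gives a 3.5 kcal/mol barrier above the complex of the two partners, in electronic energy at B3LYP-D3(BJ)/def2-SVP in the gas phase. Beside that stands a 4.6 kcal/mol barrier above the complex of the two partners, in electronic energy at ωB97M-V/def2-TZVP//B3LYP-D3(BJ)/def2-SVP in the gas phase.

Where on the path does the transition state lie? 24% of the stretch of the path in which the bonds change lies before the transition state. And how far have the forming bonds come at that place? At the transition state the two forming bonds stand, on average, at 18% of their change in bond order; under 40% counts as early and over 60% as late, so it is early; the per cent of the stretch measures something else, the place on the way.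

How far apart do C7 and C8, and C5 and C3, stand close to that place on the path? The point at 25% of the stretch of the path in which the bonds change has an electronic energy at B3LYP-D3(BJ)/def2-SVP in the gas phase of 3.4 kcal/mol above the complex of the two partners, with 2.52 Å for C7-C8 (bond order 0.22), 2.49 Å for C5-C3 (0.21).

What do the same atom pairs show once the path has passed the transition state? The point at 73% of the stretch of the path in which the bonds change has an electronic energy at B3LYP-D3(BJ)/def2-SVP in the gas phase of 34.1 kcal/mol below the complex of the two partners, with 1.94 Å for C7-C8 (bond order 0.80), 1.86 Å for C5-C3 (0.81).

The path goes on beyond the point at 73% of that stretch: the energy there is still 45.4 kcal/mol above the minimum at the product end of the path. The step has a reaction energy that comes to -79.5 kcal/mol between the minima at the two ends of the path, in electronic energy at B3LYP-D3(BJ)/def2-SVP in the gas phase.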